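What happens to this chain carrying a fluorine and a chlorine, bond by bond, and how high is the barrier of the step?

Start with the drawing, `F/[CH:2]=[CH:3]/[CH:1]=[CH:6]\[CH:5]=[C:8](\Cl)[CH3:7]>>F[CH2:2]/[CH:3]=[CH:1]\[CH:6]=[CH:5]/[C:8](Cl)=[CH2:7]`: at one end of the reactant, C2 bears the fluorine and one hydrogen, and at the other end, C7 is a methyl carbon attached to C8, which bears the chlorine.

As drawn, from left to right, this step is a [1,7]-sigmatropic hydrogen shift.

Take the reactant along its carbon chain, which runs C2, C3, C1, C6, C5, C8, C7: seven carbons in an open chain. C3, C1, C6 and C5 each bear one hydrogen. The three double bonds are C2-C3, C1-C6 and C5-C8, and they are linked by the single bonds C3-C1 and C6-C5. The bond C8-C7 joins the methyl carbon to the chain.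

The hydrogen that changes partners is H7, one of the three on C7. H7-C7 breaks, and H7-C2 forms at the end that bears the fluorine. One bond to hydrogen is lost and one is made, and the remaining changes lie in the carbon chain between these two atoms. C7-C8 rises to a double bond, C5-C6 rises to a double bond, and C1-C3 rises to a double bond. C8-C5 drops to a single bond, C6-C1 drops to a single bond, and C3-C2 drops to a single bond.

In the product, C2 is a saturated carbon bearing the fluorine and two hydrogens, the former H7 among them, and C7 is a methylene end with two hydrogens, doubly bonded to C8, which still bears the chlorine.

Counted from the reactant at its lowest located minimum; in this class one molecule passes through the saddle point; all at B3LYP-D3(BJ)/def2-SVP in the gas phase, the geometries and harmonic frequencies too.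

The energy that vibrations keep at absolute zero, the zero-point energy, differs between starting point and saddle point: that difference is added.

This reaction's barrier: 26.6 kcal/mol in electronic energy, 24.1 kcal/mol with zero-point energy; the correction is -2.5 kcal/mol.

333 reactions counted for the class: a median correction of -2.6 kcal/mol, four in five between -3.0 kcal/mol and -2.2 kcal/mol.

A margin of 0.4 kcal/mol around the electronic barrier less 2.6 kcal/mol took in at least four in five of these reactions: keep it for a further reaction.

Here: 26.6 kcal/mol less 2.6 kcal/mol leaves 24.0 kcal/mol, against 24.1 kcal/mol computed: 0.1 kcal/mol apart, inside the margin.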